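`Clc1ccc([C@@H:4]2[CH:9]=[CH:6][CH2:5][N:8]=[N:3]2)cc1`

A: Start with what sits on the atoms as drawn. C4 carries the chlorophenyl group and one hydrogen. C5 is a plain methylene with two hydrogens. The ring neighbour of C4 on the carbon side is C9, the ring neighbour of C5 is C6, and those two are joined by a double bond. N3 is bonded to C4, N8 is bonded to C5, and the two nitrogens share a double bond.

B: So everything hangs on one ring?

A: Yes. The ring that holds the two nitrogens has six members. The chlorophenyl group hangs off it as a substituent.

B: Then write out the step.

A: Here it is as drawn: `Clc1ccc([C@@H:4]2[CH:9]=[CH:6][CH2:5][N:8]=[N:3]2)cc1>>Clc1ccc(/[CH:4]=[CH:9]/[CH:6]=[CH2:5])cc1.[N:8]#[N:3]`

A: As drawn, from left to right, this step is a retro-Diels-Alder loss of dinitrogen from a 3,6-dihydropyridazine to a diene.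

B: Which bonds are involved?

A: C4-N3 breaks and C5-N8 breaks. C4-C9 rises to a double bond, C6-C5 rises to a double bond, and C9-C6 drops to a single bond. N8-N3 becomes the triple bond of dinitrogen.

B: So on the right-hand side neither nitrogen keeps a bond to carbon?

A: Neither does. The four carbons C4, C9, C6 and C5 make up the chain of the diene, and the chlorophenyl group stays on C4.

B: Before any numbers, what was a forecaster to make of those structures?

A: The forecaster reasoned that dinitrogen and a diene conjugated with the aryl ring should make the step strongly downhill. It concluded that the transition state should be early.

B: Were the two breaking bonds taken as equal?

A: The forecaster argued that they should differ. The aryl group on C4 was expected to delocalise whatever character develops as C4-N3 loosens. The forecaster reasoned that C5 would have no such help. It expected C4-N3 to change before C5-N8.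

B: Was an intermediate expected somewhere between the two ends?

A: The forecaster assumed that the nitrogen pair would leave as a whole, so the path should run in one stage through one transition state.

B: And the height of the barrier?

A: The forecaster judged that losing dinitrogen from such a ring should be among the easier fragmentations. It expected the aryl group to lower the cost of stretching the leading bond.

B: Now to the calculation. What are its energies counted against?

A: The level is B3LYP-D3(BJ)/def2-SVP in the gas phase and the energies are given in electronic energy, unless something else is named; a barrier is counted from the minimum at the reactant end of the path. For the bonds, by bond order is meant the Wiberg bond order in the IAO basis, by charge the IAO charge.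

B: Where along the path does the transition state lie?

A: The transition state comes at 26% of the stretch of the path in which the bonds change.

B: What is there to look at in the molecule around that place?

A: The two breaking bonds are the ones to watch. 25% into the stretch of the path in which the bonds change, the electronic energy at B3LYP-D3(BJ)/def2-SVP in the gas phase stands at 5.8 kcal/mol above the minimum at the reactant end of the path; C4-N3 is 1.90 Å long (bond order 0.56), C5-N8 is 1.67 Å long (0.73).

B: How high is the climb, then?

A: Counted this way, the molecule faces a barrier in electronic energy above the minimum at the reactant end of the path at B3LYP-D3(BJ)/def2-SVP in the gas phase that comes to 5.8 kcal/mol. Beside it stands a barrier in electronic energy above the minimum at the reactant end of the path at ωB97M-V/def2-TZVP//B3LYP-D3(BJ)/def2-SVP in the gas phase that comes to 10.1 kcal/mol.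

B: How does the height compare with the forecast?

A: On the height, the blind forecast of 26.0 kcal/mol for the barrier in electronic energy above the minimum at the reactant end of the path at B3LYP-D3(BJ)/def2-SVP in the gas phase was 20.2 kcal/mol too high.

B: And the position of the saddle point?

A: The blind forecast that the transition state would be early holds: judged by how far the bond changes have come, the transition state is early.

B: Do the two breaking bonds change together or one after the other?

A: Concerning the sequence, the forecast that C4-N3 would change before C5-N8 along the path has the numbers leaning in its favour: near the transition state they put C4-N3 ahead, though not by enough on every measure for a firm call.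

B: And the shape of the path as a whole?

A: The forecast that the path would run in one stage holds: along the path the bonds change in one stage.

B: What is there to see further down the path?

A: Stay with the same two bonds and with the energy. 98% into the stretch of the path in which the bonds change, the electronic energy at B3LYP-D3(BJ)/def2-SVP in the gas phase stands at 26.3 kcal/mol below the minimum at the reactant end of the path; C4-N3 is 2.49 Å long (bond order 0.05), C5-N8 is 2.50 Å long (0.06). At 98% of that stretch the path is not yet at its end: the energy there lies 10.5 kcal/mol above the minimum at the product end of the path. The calculation gives a -36.8 kcal/mol reaction energy in electronic energy between the minima at the two ends of the path at B3LYP-D3(BJ)/def2-SVP in the gas phase.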